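As drawn, `C[B:3](C)[CH2:4]/[CH:2]=[CH:5]/c1cccc(C#N)c1>>C[B:3](C)[C@H:5](c1cccc(C#N)c1)[CH:2]=[CH2:4]` starts from a boron atom, B3, that carries two methyl groups and is bonded to the methylene carbon C4 of an allyl chain, whose other end, C5, carries a hydrogen and a benzene ring with a cyano group in the meta position. As drawn, from left to right, this step is a 1,3-borotropic shift of an allylboron compound.

In the reactant, B3 has three carbon neighbours, the two methyl carbons and C4, and no formal charge. C4 joins B3 to C2, and C2, bearing one hydrogen, is double-bonded to C5. The double bond is drawn trans, with C4 and the aromatic ring on opposite sides, and it stands directly on the ring, so the ring and the alkene form one conjugated unit. Four atoms take part: B3, C4, C2 and C5. Among them, B3-C5 forms and B3-C4 breaks. C4-C2 rises to a double bond, and C2-C5 drops to a single bond. No hydrogen changes its carbon, the methyl groups stay on B3, and the ring and the cyano group keep all their bonds, so reactant and product are isomers.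

What is new in the product is a stereocentre that bears boron: C5 now holds B3, one hydrogen, the aromatic ring and C2, and is drawn with a defined configuration; the reactant has no stereocentre. C4 is now the terminal methylene of a vinyl group on C5, and that double bond is separated from the aromatic ring by C5. B3 again has three carbon neighbours and no formal charge.

Counted from the reactant at its lowest located minimum: electronic energies, gas phase, geometries from B3LYP-D3(BJ)/def2-SVP throughout. This step's barrier is 12.1 kcal/mol at M06-2X/def2-TZVP and 13.5 kcal/mol at ωB97M-V/def2-TZVP: it moves by +1.4 kcal/mol. Its class, 47 steps computed alike, has a median of +1.5 kcal/mol for that change, with eight of ten from +1.2 kcal/mol to +1.7 kcal/mol: this step lies inside that span. What to allow for on a next step of this class computed alike: 0.3 kcal/mol around the barrier at M06-2X/def2-TZVP with the class's median added, as in eight of ten or more of these steps. For this step the sum is 13.6 kcal/mol and the barrier at ωB97M-V/def2-TZVP 13.5 kcal/mol: 0.1 kcal/mol apart, within the allowance.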